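Start with the two molecules as drawn. In `C#[C:4][C:9](N)=O` the carbon C4 is one end of a terminal alkyne, and it is joined directly to C9, the carbonyl carbon of a primary amide. The partner is plain propane, `C[CH2:5][CH3:7]`: C5 is the middle carbon and carries H5, C7 is a neighbouring methyl carbon and carries H7. Nothing but carbon and hydrogen sits around those two atoms.

The products are `[CH2:7]=[CH:5]C`, `C#[CH:4]` and `N[CH:9]=O`. Reading across, propane hands over two hydrogens from adjacent carbons. C5-H5 breaks and H5-C4 forms, which gives the alkyne carbon its hydrogen. C7-H7 breaks and H7-C9 forms, which turns the amide carbon into that of a formamide. C9-C4 breaks, so the alkyne and the amide part company, and C5-C7 rises to a double bond. At the saddle point the reacting atoms H5, C4, C9, H7, C7 and C5 form a ring of six atoms.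

Two unactivated bonds from carbon to hydrogen and one bond between carbons have to go in the same step. How high is the price, and how far does the answer depend on the level that is asked? A word on bookkeeping: barriers are counted from the separated molecules; unless something else is named they are given in electronic energy, in the gas phase, at B3LYP-D3(BJ)/def2-SVP. The saddle point and the minima on both sides were optimised at that level; every other level is a single point on those structures.

At the geometry's own level the step shows a barrier in electronic energy above the separated molecules at B3LYP-D3(BJ)/def2-SVP in the gas phase that comes to 84.1 kcal/mol. What of the balance between the two sides? There the calculation finds a reaction energy in electronic energy between the separate, relaxed molecules of the two sides at B3LYP-D3(BJ)/def2-SVP in the gas phase that comes to 32.4 kcal/mol.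

Now the other levels, one name at a time. For the barrier, in electronic energy in the gas phase, the change from B3LYP-D3(BJ)/def2-SVP to B3LYP/def2-SVP//B3LYP-D3(BJ)/def2-SVP raises the barrier, counted from the separated molecules, by 6.1 kcal/mol. Next, in electronic energy in the gas phase, the change from B3LYP-D3(BJ)/def2-SVP to M06-2X/def2-TZVP//B3LYP-D3(BJ)/def2-SVP raises the barrier, counted from the separated molecules, by 10.5 kcal/mol. Then, in electronic energy in the gas phase, the change from B3LYP-D3(BJ)/def2-SVP to ωB97M-V/def2-TZVP//B3LYP-D3(BJ)/def2-SVP raises the barrier, counted from the separated molecules, by 12.6 kcal/mol.

Set side by side, the barrier in electronic energy above the separated molecules in the gas phase, always with the saddle point and the minima on both sides as optimised at B3LYP-D3(BJ)/def2-SVP, comes to 84.1 kcal/mol at B3LYP-D3(BJ)/def2-SVP, 90.2 kcal/mol at B3LYP/def2-SVP, 94.6 kcal/mol at M06-2X/def2-TZVP and 96.7 kcal/mol at ωB97M-V/def2-TZVP.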